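What is actually on the page? The reaction as drawn is `C[C:9](=[N:1][CH:6](O)[CH2:8]C)[CH3:2]>>C[C:9](/[N:1]=[CH:6]/O)=[CH2:2].C[CH3:8]`. Carbon C6 carries a hydroxyl group, a hydrogen, the nitrogen N1 and the methylene carbon C8 of an ethyl group. N1 is doubly bonded to C9, and C9 bears two methyl groups, one of them the carbon C2 with its hydrogen H2.

What has to change can be read from the two sides. H2 leaves C2 and ends up on C8, so C8-H2 forms, while C2-H2 breaks and C6-C8 breaks. Ethane, `C[CH3:8]`, departs. The other fragment, `[CH2:2]=[C:9](C)/[N:1]=[CH:6]/O`, keeps the hydroxyl group on C6 and one methyl group on C9. Three further bonds shift their order: C2-C9 rises to a double bond, C9-N1 drops to a single bond, and C6-N1 rises to a double bond. In the transition state, H2, C2, C9, N1, C6 and C8 form a ring of six atoms.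

That much is bookkeeping. How high is the path, where does its top lie, and do the bonds move as one? The drawing alone answers none of these, so what would a forecast from the structures say?

The forecaster mistook the hydrogen on C2, which is α to the imine and so somewhat activated, for an ordinary methyl hydrogen. It thought the C6-C8 bond an unpolarized single bond to a plain ethyl fragment. The hydroxyl group on C6 should help only a little, through the lone pair on its oxygen. The forecaster inferred a figure for the barrier from these points. The transition state should sit late along the path. The forecaster expected the hydrogen transfer to lead within the event, with C2-H2 changing before C8-H2. The whole path should run in one stage through one transition state.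

Each of those claims needs a number behind it, so now to the calculation, and to what its numbers mean. Energies are given in electronic energy at B3LYP-D3(BJ)/def2-SVP in the gas phase, unless something else is named, and a barrier is counted from the minimum at the reactant end of the path. Where bonds are graded, bond orders are Wiberg bond orders in the IAO basis.

Three bonds are the ones to watch from here on: C8-H2, C2-H2 and C6-C8. Where do these atoms stand near the start of the stretch in which the bonds change? 3% into the stretch of the path in which the bonds change, the electronic energy at B3LYP-D3(BJ)/def2-SVP in the gas phase stands at 26.8 kcal/mol above the minimum at the reactant end of the path; C8-H2 is 2.11 Å long (bond order 0.02), C2-H2 is 1.09 Å long (0.92), C6-C8 is 1.88 Å long (0.85).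

How high does the path go? The calculation gives a barrier in electronic energy above the minimum at the reactant end of the path at B3LYP-D3(BJ)/def2-SVP in the gas phase that comes to 61.8 kcal/mol. Next to it stands a barrier in electronic energy above the minimum at the reactant end of the path at ωB97M-V/def2-TZVP//B3LYP-D3(BJ)/def2-SVP in the gas phase that comes to 70.1 kcal/mol. The blind forecast of 50.0 kcal/mol for the barrier in electronic energy above the minimum at the reactant end of the path at B3LYP-D3(BJ)/def2-SVP in the gas phase came out 11.8 kcal/mol too low.

Where on the path does that top lie? The transition state comes at 63% of the stretch of the path in which the bonds change. The three bonds deserve a look at this very point. 63% into the stretch of the path in which the bonds change, the electronic energy at B3LYP-D3(BJ)/def2-SVP in the gas phase stands at 61.8 kcal/mol above the minimum at the reactant end of the path; C8-H2 is 1.51 Å long (bond order 0.37), C2-H2 is 1.30 Å long (0.56), C6-C8 is 2.39 Å long (0.33). As to its position, the blind forecast that the transition state would be late does not hold: judged by how far the bond changes have come, the transition state is central.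

Do the bonds move in concert, or one by one? A single point cannot answer that, so compare them at the saddle point, then along the path. C2-H2 and C8-H2 are about equally far along at the transition state. At the transition state, C6-C8 is further along than C2-H2. Counting along the path instead, C2-H2 reaches half of its change at 65% of the stretch of the path in which the bonds change, and C8-H2 reaches half of its change at 66% of that stretch. For the remaining breaking bond, C6-C8 reaches half of its change at 53% of that stretch. So the forecast that the hydrogen transfer would lead does not hold: the breaking of C6-C8 runs ahead of it. Turning to the two bonds at H2, the blind forecast that C2-H2 would change before C8-H2 along the path stays open: the calculation does not settle it.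

How many stages does the path have? The forecast that the path would run in one stage holds: the path has a single stage.

Past the top, the same three distances are worth a second reading. 75% into the stretch of the path in which the bonds change, the electronic energy at B3LYP-D3(BJ)/def2-SVP in the gas phase stands at 51.5 kcal/mol above the minimum at the reactant end of the path; C8-H2 is 1.20 Å long (bond order 0.74), C2-H2 is 1.61 Å long (0.20), C6-C8 is 2.42 Å long (0.13). At 75% of that stretch the path is not yet at its end: the energy there lies 41.8 kcal/mol above the minimum at the product end of the path. The whole step carries a reaction energy of 9.7 kcal/mol in electronic energy between the minima at the two ends of the path at B3LYP-D3(BJ)/def2-SVP in the gas phase.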